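A: Read the two rings as drawn: `O=[c:1]1[o:4][c:3](-c2ccccc2Cl)[n:9][s:8]1` and `COC[c:3]1[n:9][s:8][c:1](=O)[o:4]1`. Each is a five-membered ring of C1, O4, C3, N9 and S8, with an exocyclic oxygen on C1. The 2-chlorophenyl group stands on C3 in the one, and the methoxymethyl group stands on C3 in the other.

B: And the bonds that must go?

A: C3-O4 breaks and S8-C1 breaks. Carbon dioxide leaves with C1 and O4, and C3, N9 and S8 stay joined as one chain.

B: So the group sits on an atom that loses a bond. What would one expect from the two groups, working from the structures alone?

A: The forecaster reasoned that the 2-chlorophenyl group should conjugate with the triple bond developing between C3 and N9. The forecaster reasoned that the saturated methoxymethyl group could offer no such conjugation. It thought the ortho chlorine would dilute that advantage. The forecaster expected the 2-chlorophenyl member to have the lower barrier, and it expected a limited gap between the two. Barriers are counted from the reactant at its lowest located minimum; unless something else is named they are given in electronic energy, in the gas phase, at ωB97M-V/def2-TZVP//B3LYP-D3(BJ)/def2-SVP. On the direction, the blind forecast that the 2-chlorophenyl member would have the lower barrier holds: the barrier in electronic energy above the reactant at its lowest located minimum at ωB97M-V/def2-TZVP//B3LYP-D3(BJ)/def2-SVP in the gas phase for the methoxymethyl member, 41.9 kcal/mol, is higher than that for the 2-chlorophenyl member, 38.3 kcal/mol. The blind forecast of 2.0 kcal/mol for the gap by which the 2-chlorophenyl member would lie below the other, both barriers taken in electronic energy above the reactant at its lowest located minimum at ωB97M-V/def2-TZVP//B3LYP-D3(BJ)/def2-SVP in the gas phase, came out 1.6 kcal/mol too small, which counts as a hit.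

B: Going from the 2-chlorophenyl member to the methoxymethyl member, what does the calculation give for the barrier?

A: The barrier in electronic energy above the reactant at its lowest located minimum at ωB97M-V/def2-TZVP//B3LYP-D3(BJ)/def2-SVP in the gas phase of the methoxymethyl member lies 3.6 kcal/mol above that of the 2-chlorophenyl member.

B: Now the transition states. Start with the bond on the atom that carries the group, C3-O4. How far has it come?

A: By bond order is meant the Wiberg bond order in the IAO basis, at B3LYP-D3(BJ)/def2-SVP. In the calculation, the share of its change in bond order that C3-O4 has made at the transition state of the 2-chlorophenyl member, 73%, and that at the transition state of the methoxymethyl member, 73%, are about the same. The optimised structures have C3-O4 at 2.04 Å at the transition state of the 2-chlorophenyl member and C3-O4 at 2.01 Å at the transition state of the methoxymethyl member.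

B: And S8-C1, the bond opposite C3 in the ring?

A: The share of its change in bond order that S8-C1 has made at the transition state of the methoxymethyl member, 54%, is larger than that at the transition state of the 2-chlorophenyl member, 48%. As a distance, S8-C1 at the transition state of the methoxymethyl member, 2.26 Å, is longer than that bond at the transition state of the 2-chlorophenyl member, 2.17 Å.

B: How evenly do the two bonds change within each member?

A: At the transition state of the 2-chlorophenyl member, C3-O4 is further along than S8-C1, and at the transition state of the methoxymethyl member, S8-C1 is less advanced than C3-O4. Along the path, the transition state is late in both members.

B: What about the barriers at the level of the geometries?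

A: The barrier in electronic energy above the reactant at its lowest located minimum at B3LYP-D3(BJ)/def2-SVP in the gas phase for the 2-chlorophenyl member, 31.0 kcal/mol, is lower than that for the methoxymethyl member, 34.5 kcal/mol.

B: Where does each step end?

A: The reaction energy in electronic energy between the separate, relaxed molecules of the two sides at ωB97M-V/def2-TZVP//B3LYP-D3(BJ)/def2-SVP in the gas phase for the methoxymethyl member, 22.0 kcal/mol, is higher than that for the 2-chlorophenyl member, 17.9 kcal/mol.

B: Does the S8-C1 distance at the transition state go along with the barrier here?

A: In this pair the lower barrier in electronic energy above the reactant at its lowest located minimum at ωB97M-V/def2-TZVP//B3LYP-D3(BJ)/def2-SVP in the gas phase goes with the shorter S8-C1 distance at the transition state.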